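Reading the drawing for what sits at the reacting atoms: a trifluoromethyl group at one end of a three-atom chain, a methyl group at the other end, and a methyl group plus a furan ring on a carbonyl carbon. The step in full, with labels: `C[N-:7][N+:5]#[C:1]C(F)(F)F.C[C:4](c1ccoc1)=[O:8]>>C[N:7]1[N:5]=[C:1](C(F)(F)F)[O:8][C@@:4]1(C)c1ccoc1`. The step drawn here, read from left to right, is a 1,3-dipolar cycloaddition of a nitrile imine to a carbonyl group.

Chain partner: `C[N-:7][N+:5]#[C:1]C(F)(F)F`. C1 carries the trifluoromethyl group and is triple-bonded to N5. N5 has a formal plus charge and a single bond to N7. N7 carries the methyl group and a formal minus charge. So the chain runs C1, N5, N7, and none of the three has a hydrogen on it.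

Carbonyl partner: `C[C:4](c1ccoc1)=[O:8]`, a methyl ketone. C4 is the carbonyl carbon, double-bonded to O8, and it carries the methyl group and the furan. The furan is a five-membered ring with one oxygen, and it joins C4 through a carbon that is not bonded to that ring oxygen.

Pairing the ends: C1 meets O8 and N7 meets C4. C1-O8 forms, and N7-C4 forms. C1-N5 drops from a triple to a double bond. O8-C4 drops to a single bond. At the saddle point the reacting atoms form a ring of five atoms.

New in `C[N:7]1[N:5]=[C:1](C(F)(F)F)[O:8][C@@:4]1(C)c1ccoc1` is a five-membered ring holding both nitrogens, C1, O8 and C4. C1 now bears the trifluoromethyl group, O8 and a double bond to N5. C4 now bears N7, O8, the methyl group and the furan, and it is drawn as a stereocentre with one configuration. Neither nitrogen has a formal charge any more.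

On geometries from B3LYP-D3(BJ)/def2-SVP throughout: electronic energies in the gas phase, with barriers from the separated molecules. The barrier of this step: 4.9 kcal/mol at B3LYP-D3(BJ)/def2-SVP; 10.5 kcal/mol at B3LYP-D3(BJ)/def2-TZVP; the move, +5.6 kcal/mol. Its class, 39 steps computed alike, has a median of +2.9 kcal/mol for that change, with eight of ten from +2.4 kcal/mol to +4.7 kcal/mol: this step lies over the upper end of that span. In eight of ten or more of these steps the class's median, added to the barrier at B3LYP-D3(BJ)/def2-SVP, gave the barrier at B3LYP-D3(BJ)/def2-TZVP to within 1.8 kcal/mol: on a next step of the class computed alike allow for that much. For this step the sum did not come within the allowance: 7.8 kcal/mol, 2.7 kcal/mol from its barrier at B3LYP-D3(BJ)/def2-TZVP; taken as it is, the barrier at B3LYP-D3(BJ)/def2-SVP misses that at B3LYP-D3(BJ)/def2-TZVP by 5.6 kcal/mol; this step is itself among the 39 steps counted.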